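The step is drawn as `C[O:9][C@@H:7]1[C@H](CO)[CH2:1]1>>C[O+:9]=[C-:7][C@H](CO)[CH3:1]`, with a methoxy group on C7, joined through O9, and a hydroxymethyl group on the unlabelled ring carbon beside it. Sorted by what happens to the bonds, this step stands with steps that start from one molecule, from two public data sets, recomputed at one level, in which likewise a carbon-hydrogen bond forms, a carbon-carbon bond breaks, a carbon-hydrogen bond breaks and a carbon-oxygen single bond becomes a double bond. Of a structure only the changing bonds, and which of them have an atom in common, decide on membership; 10 non-hydrogen atoms is the largest member's size.

The reactant `C[O:9][C@@H:7]1[C@H](CO)[CH2:1]1` is a cyclopropane with substituents on two neighbouring ring carbons, and both of these carbons are drawn as stereocentres. C7 bears H7 and the methoxy group, whose methyl carbon carries no label. Its partners in the ring are C1 and the carbon with the hydroxymethyl group. C1 is the methylene carbon of the ring, with two hydrogens and no substituent. The molecule has a second oxygen, the unlabelled hydroxyl oxygen of the side chain, and it is neutral with no formal charge on any atom. One molecule stands on each side of the arrow.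

In this step C7-C1 breaks and the three-membered ring opens. C7-H7 breaks as well, and C1-H7 forms, between the two atoms of the broken ring bond. O9-C7 rises to a double bond. The product `C[O+:9]=[C-:7][C@H](CO)[CH3:1]` is an open chain in which C1 is a methyl carbon that bears the former H7. C7 has no hydrogen and is bonded only to O9 and to the carbon with the hydroxymethyl group. The drawing gives O9 a formal positive charge and C7 a formal negative charge.

The two barriers are taken from the minimum at the reactant end of the path; one level serves throughout, B3LYP-D3(BJ)/def2-SVP, for geometries and harmonic frequencies too; free energies are for an ideal gas at 1 atm, 298.15 K; in this class one molecule passes through the saddle point. Three terms lead from the electronic barrier to the free energy of activation: zero-point energy, thermal enthalpy, and minus the temperature times the entropy, each as a change. The electronic barrier of this step, 60.3 kcal/mol, becomes 56.3 kcal/mol in free energy: the correction amounts to -4.0 kcal/mol. By itself the entropy term is -0.3 kcal/mol: on one molecule's way to the saddle point, translation and nearly all rotation stay as they were. The class is counted over 199 steps: their median correction is -4.2 kcal/mol, and four in five of them fall between -6.1 kcal/mol and -3.2 kcal/mol; the step told here lies inside that range. The rule to carry over: electronic barrier less 4.2 kcal/mol gives the barrier in free energy, within 1.9 kcal/mol for at least four in five counted steps. For this step the median correction gives 56.1 kcal/mol, the computed barrier 56.3 kcal/mol: a gap of 0.2 kcal/mol, inside the margin.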